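`CN(C)C(=O)[C:4](=[CH2:1])[CH2:3][O:9][S@@:5](C)=O`

Five atoms make up the ring in which the bonds change: C1, C4, C3, O9 and S5. The reaction as drawn shows them in place: `CN(C)C(=O)[C:4](=[CH2:1])[CH2:3][O:9][S@@:5](C)=O>>CN(C)C(=O)[C:4]([CH2:1][S@:5](C)(=O)=[O:9])=[CH2:3]`. As drawn, from left to right, this step is a [2,3] rearrangement of an allyl sulfinate to an allyl sulfone.

Take the left side first. C1 is the methylene end of the carbon-carbon double bond, C4 carries the dimethylamide group, and C3 is joined through O9 to S5. S5 also bears a methyl group and a second oxygen. On the right side, C1-S5 is a new bond, C3-O9 is lost, the double bond stands between C4 and C3, and S5-O9 has gone from single to double. The drawing leaves the rest open. How stretched are the two reacting bonds at the transition state? How far has each one changed there? Which way does charge move within the ring? What does the crossing cost, and where does the step end?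

The lengths come first. For the bond that breaks, the calculation has C3-O9 measuring 1.42 Å at the reactant end of the path, beside C3-O9 measuring 1.93 Å at the transition state. The bond that forms appears as C1-S5 measuring 2.44 Å, against C1-S5 measuring 1.84 Å at the product end of the path.

Lengths of two different kinds of bond cannot be compared directly, so bond orders are needed. The bond orders are of Wiberg's kind, in the IAO basis and the charges are IAO charges, at B3LYP-D3(BJ)/def2-SVP. C1-S5 has made 37% of its change in bond order at the transition state, and C3-O9 has made 53% of its change in bond order. Which of the two has come further? At the transition state, C1-S5 is less advanced than C3-O9. Where, then, does this point lie on the path? The two forming and breaking bonds have made 45% of their change in bond order on average at the transition state, and the transition state is central. Is there an intermediate to reckon with? The path has a single stage.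

Now the charge. For the sulfur the calculation has S5 with a charge of 1.24 e at the reactant end of the path, beside S5 with a charge of 1.46 e at the transition state. For the oxygen between sulfur and carbon it has O9 with a charge of -0.57 e at the reactant end of the path, beside O9 with a charge of -0.72 e at the transition state.

How high is the climb? What follows is free energy (harmonic, 1 atm) at ωB97M-V/def2-TZVP on geometries from B3LYP-D3(BJ)/def2-SVP in the gas phase wherever nothing else is named, with each barrier counted from the minimum at the reactant end of the path. The step costs a 32.9 kcal/mol barrier above the minimum at the reactant end of the path, in free energy (harmonic, 1 atm) at ωB97M-V/def2-TZVP//B3LYP-D3(BJ)/def2-SVP in the gas phase. Where does it end? The calculation closes the step with a reaction energy of -11.8 kcal/mol between the minima at the two ends of the path, in free energy (harmonic, 1 atm) at ωB97M-V/def2-TZVP//B3LYP-D3(BJ)/def2-SVP in the gas phase.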